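`N#C[C:4]1=[CH:2]C[CH:5]=[CH:1]1.C[CH:6]=[O:7]>>C[C@@H:6]1[C@@H:5]2C[C@@H:2]([C:4](C#N)=[CH:1]2)[O:7]1`

`N#C[C:4]1=[CH:2]C[CH:5]=[CH:1]1.FC(F)(F)[CH:6]=[O:7]>>N#C[C:4]1=[CH:1][C@@H:5]2C[C@H:2]1[O:7][C@H:6]2C(F)(F)F`

The pair shown is made of two reactions of a single class: from left to right as drawn, a hetero-Diels-Alder reaction of a diene with a heterodienophile each time.

The ring partner is the same in both reactions: five ring carbons, a cyano group on C4, double bonds at C4-C2 and C5-C1, and a methylene carbon linking C2 to C5. On the left-hand side, that ring stands beside an aldehyde whose carbonyl is C6-O7. On the right-hand side of each reaction stands a single bicyclic molecule. Two bonds form, C5-C6 and C2-O7. C6-O7 drops to a single bond, and C5-C1 and C4-C2 each drop to a single bond as well, while C1-C4 rises to a double bond. C2, C4, C1, C5, C6 and O7 now make up a six-membered ring, and the methylene carbon bridges C2 and C5. The one group that is changed is on C6: a methyl group in the methyl member, a trifluoromethyl group in the trifluoromethyl member. On the left-hand side it is on the carbonyl carbon. On the right-hand side it is still on C6, next to C5 and O7. On both sides, then, it is attached directly to an atom whose bonds change.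

A reaction energy is, for both members, the difference between the separate, relaxed molecules of the two sides, left-hand side subtracted from right-hand side; the same structures, those optimised at B3LYP-D3(BJ)/def2-SVP, are used at both levels; reaction energies are ranked with their signs, the more negative being the lower, and not ranked at 1.0 kcal/mol or less apart; neither the kind of energy nor the medium changes: each number is an electronic reaction energy in the gas phase. At M06-2X/def2-TZVP, -10.6 kcal/mol is computed as the reaction energy of the methyl member, -19.1 kcal/mol as that of the trifluoromethyl member; the difference comes to 8.5 kcal/mol, and the lower value belongs to the trifluoromethyl member. At ωB97M-V/def2-TZVP the reaction energy of the methyl member is -11.2 kcal/mol and that of the trifluoromethyl member -19.6 kcal/mol: a difference of 8.4 kcal/mol, and the trifluoromethyl member lies lower. Run the trifluoromethyl member's reaction forwards and the methyl member's backwards, on paper: the energy of that exchange is the trifluoromethyl member's reaction energy less the methyl member's. On going from M06-2X/def2-TZVP to ωB97M-V/def2-TZVP the reaction energy of the methyl member shifts by -0.6 kcal/mol, the one of the trifluoromethyl member by -0.5 kcal/mol; that takes the difference from -8.5 kcal/mol to -8.4 kcal/mol: a change of 0.1 kcal/mol. Within the class (527 counted pairs from 530 reactions), one reaction energy shifts by 0.7 kcal/mol and a pair's difference by 0.2 kcal/mol (median sizes); in eight pairs out of ten the difference changes by 0.5 kcal/mol at most; a lower member can be named at M06-2X/def2-TZVP in 373 pairs: at ωB97M-V/def2-TZVP the same member is lower in 354, the other in none, and the call is too close in 19; this pair is part of that count. Given a further pair from this class, the difference at M06-2X/def2-TZVP is kept as the estimate at ωB97M-V/def2-TZVP, with 0.5 kcal/mol either way covering eight cases out of ten; in 354 of the 373 ranked pairs the lower member stays the same; for a single reaction energy the median shift is 0.7 kcal/mol, two times the difference's 0.2 kcal/mol or more; the counts compare one setting with the other and give no verdict on either level. For this pair the rule is off by 0.1 kcal/mol, a miss within the 0.5 kcal/mol that covers eight pairs in ten; and the trifluoromethyl member keeps the lower reaction energy from M06-2X/def2-TZVP to ωB97M-V/def2-TZVP.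

How often such an estimate holds was counted on some computed cases of the class; for further cases it may hold less often.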